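I start at the reactant end, where every bond is still as drawn. Here is the whole reaction: `C[N-:4][N+:2]#[C:9]C(F)(F)F.C[C:7]#[C:5]c1ccoc1>>C[n:4]1[n:2][c:9](C(F)(F)F)[c:7](C)[c:5]1-c1ccoc1`. As drawn, from left to right, this step is a 1,3-dipolar cycloaddition of a nitrile imine to an alkyne.

I read the first molecule, `C[N-:4][N+:2]#[C:9]C(F)(F)F`. A methyl group sits on N4, and N4 carries the negative formal charge. N4 is bonded to N2, which carries the positive formal charge. N2 is joined to C9 by a triple bond. C9 bears the trifluoromethyl group. So I have a chain of three atoms, N4, N2 and C9, with N2 in the middle.

Then the second molecule, `C[C:7]#[C:5]c1ccoc1`. C7 and C5 share a triple bond. C7 bears a methyl group. C5 bears the furan ring.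

Now the product, `C[n:4]1[n:2][c:9](C(F)(F)F)[c:7](C)[c:5]1-c1ccoc1`. I walk around its new ring: N4, N2, C9, C7, C5, and back to N4. That is five atoms. The two ends of the chain have met the two ends of the alkyne. Two bonds must form, C9-C7 and N4-C5. N2 keeps its two neighbours, N4 and C9. C7 and C5 stay bonded to each other. Each group stays on its atom: methyl on N4, trifluoromethyl on C9, methyl on C7, furan on C5.

Now I want energies and bond orders. Barriers are counted from the complex of the two partners; unless something else is named they are given in electronic energy, in the gas phase, at B3LYP-D3(BJ)/def2-SVP. The charges are IAO charges and the bond orders are of Wiberg's kind, in the IAO basis.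

I look at the pair C9 and C7, and at the pair N4 and C5. At 1% of the stretch of the path in which the bonds change the electronic energy at B3LYP-D3(BJ)/def2-SVP in the gas phase is 9.0 kcal/mol above the complex of the two partners, with C9-C7 at 2.56 Å (bond order 0.08), N4-C5 at 2.70 Å (0.06).

Where does the transition state lie? The transition state lies at 19% of the stretch of the path in which the bonds change.

How high is it? The computed climb comes out as an 11.4 kcal/mol barrier in electronic energy above the complex of the two partners at B3LYP-D3(BJ)/def2-SVP in the gas phase. Beside it stands a 14.2 kcal/mol barrier in electronic energy above the complex of the two partners at ωB97M-V/def2-TZVP//B3LYP-D3(BJ)/def2-SVP in the gas phase.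

How far have the two forming bonds changed at that point? At the transition state the two forming bonds stand, on average, at 15% of their change in bond order; under 40% counts as early and over 60% as late, so it is early; the per cent of the stretch measures something else, the place on the way.

I move on along the path and take C9-C7 and N4-C5 again. At 48% of the stretch of the path in which the bonds change the electronic energy at B3LYP-D3(BJ)/def2-SVP in the gas phase is 4.3 kcal/mol below the complex of the two partners, with C9-C7 at 1.89 Å (bond order 0.72), N4-C5 at 2.19 Å (0.49). At 48% of that stretch the path is not yet at its end: the energy there lies 101.7 kcal/mol above the minimum at the product end of the path. The calculation gives a -106.0 kcal/mol reaction energy in electronic energy between the minima at the two ends of the path at B3LYP-D3(BJ)/def2-SVP in the gas phase.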